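Let us put on the board what the forecaster could see, and what not. It had the two reactants, `CC1C[C:8]1=[CH2:7]` and `[OH:5][CH2:3][NH2:9]`, and the two products, `CC1C[C:8]1([CH3:7])[NH2:9]` and `[O:5]=[CH2:3]`. It also knew which bonds change. It had no geometry, no bond order and no energy from any calculation.

We read the drawing ourselves. In the alkene, C8 is a ring carbon of a three-membered ring and carries the exocyclic methylene C7. In the other reactant, C3 sits between the hydroxyl oxygen O5 and the amino nitrogen N9, and H5 is the hydroxyl hydrogen. Between reactants and products C7-H5 forms and C8-N9 forms. O5-H5 breaks and C3-N9 breaks. C3-O5 rises to a double bond, and C8-C7 drops to a single bond. At the saddle point the reacting atoms form a ring of six atoms.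

Now the forecaster's reasoning. It expected the barrier to be high. The forecaster reasoned that a neutral nitrogen would have to give up its sigma bond to C3. The forecaster argued that a hydroxyl group would be a weak acid toward a nonpolar alkene. It thought that putting the hydrogen on C7 would build cationic character at C8, and it judged such a centre in a three-membered ring to be unfavourable. The forecaster assumed that comparable group transfers would give the scale for its figure.

On the geometry, the forecaster pictured H5 as largely transferred toward C7, so that C7-H5 should be short. The forecaster pictured N9 as only partly detached from C3 and distant from C8, so that C8-N9 should be long. With one forming bond expected to be advanced and the other not, the forecaster concluded that the transition state would be central.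

The RGD1 data set reports no path followed from this saddle point at a DFT level; it assigned the saddle point to this reaction with a trained classifier. The saddle point and the energies are the set's: electronic energies at B3LYP-D3/TZVP in the gas phase, each side as the set optimised it, each molecule on its own. Ours, at B3LYP-D3(BJ)/def2-SVP on the set's geometries, are the bond orders (Wiberg, IAO basis) and the IAO charges.

We take the hydrogen side of the six-atom ring to begin with. The optimised saddle point has C7-H5 measuring 1.69 Å at the transition state, next to O5-H5 measuring 1.07 Å. For the carbon-hydrogen distance, the forecast of 1.30 Å for C7-H5 came out 0.39 Å too short. In bond orders the same two contacts appear as a C7-H5 bond order of 0.28 and an O5-H5 bond order of 0.59.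

Now the nitrogen side. Here the geometry shows C8-N9 measuring 1.70 Å and C3-N9 measuring 1.52 Å. The forecast of 2.15 Å for C8-N9 came out 0.45 Å too long. We can set the two breaking bonds side by side: the bond order of O5-H5 at the transition state, 0.59, is smaller than that of C3-N9, 0.89. The two bonds that only change their order come with a C3-O5 bond order of 1.10 at the transition state and a C8-C7 bond order of 1.24.

How far has each bond come in this one picture? On the forming pair: C7-H5 stands at 29% of its change in bond order, and C8-N9 stands at 65% of its change in bond order. On the breaking pair: O5-H5 stands at 31% of its change in bond order, and C3-N9 stands at 13% of its change in bond order. Between the two bonds of N9, C8-N9 is further along than C3-N9 at the transition state. We also have the mean: on average the four forming and breaking bonds stand at 34% of their change in bond order at the transition state. As to where the saddle point sits, the blind forecast that the transition state would be central does not hold: the transition state is early.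

That leaves the energies. From reactants to products we have a reaction energy that comes to -12.3 kcal/mol. For the way back there is a reverse barrier above the separate products that comes to 45.3 kcal/mol. In the forward direction the calculation finds a 33.0 kcal/mol barrier above the separate reactants. On that height, the blind forecast of 55.0 kcal/mol for the barrier came out 22.0 kcal/mol too high.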